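`FC(F)(F)[C:2]#[N+:8][O-:5].C[C:6]1=[CH:4]CCC1=O`

Start with the bonds, and keep the atom labels in view. C2-C6 forms and O5-C4 forms. Those are the two new bonds. What pays for them? C2-N8 drops to a double bond, and C6-C4 drops to a single bond. Here is the whole step with its labels: `FC(F)(F)[C:2]#[N+:8][O-:5].C[C:6]1=[CH:4]CCC1=O>>C[C@@:6]12C(=O)CC[C@@H:4]1[O:5][N:8]=[C:2]2C(F)(F)F`.

Who brings which atoms? The three-atom unit C2, N8, O5 belongs to `FC(F)(F)[C:2]#[N+:8][O-:5]`, where C2 carries the trifluoromethyl group, N8 has the formal positive charge and O5 the formal negative one. The two remaining carbons come from `C[C:6]1=[CH:4]CCC1=O`, a five-membered ring ketone. C6 bears the methyl group and is joined to the carbonyl carbon; C4 bears a hydrogen. Join the ends of one partner to the two carbons of the other and you have `C[C@@:6]12C(=O)CC[C@@H:4]1[O:5][N:8]=[C:2]2C(F)(F)F`, with C6 and C4 shared between two fused rings. At the saddle point the reacting atoms form a ring of five atoms.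

The saddle point and the minima on both sides of it were optimised at B3LYP-D3(BJ)/def2-SVP, and every other level you will meet today is a single point on those structures. What is open, then? How high is the barrier at the geometry's own level? What does each of the other levels make of it? By how much does each one differ from the geometry's own level, and in which direction?

One convention before any energy appears: energies are given in electronic energy at B3LYP-D3(BJ)/def2-SVP in the gas phase, unless something else is named, and a barrier is counted from the separated molecules. For the geometry's own level the calculation gives a barrier in electronic energy above the separated molecules at B3LYP-D3(BJ)/def2-SVP in the gas phase that comes to 7.4 kcal/mol.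

Now take the other levels in turn, by name. You get a barrier in electronic energy above the separated molecules at M06-2X/6-31G(d)//B3LYP-D3(BJ)/def2-SVP in the gas phase that comes to 10.9 kcal/mol. Next in line stands a barrier in electronic energy above the separated molecules at M06-2X/def2-TZVP//B3LYP-D3(BJ)/def2-SVP in the gas phase that comes to 16.0 kcal/mol. After it you find a barrier in electronic energy above the separated molecules at PBE0-D3(BJ)/def2-TZVP//B3LYP-D3(BJ)/def2-SVP in the gas phase that comes to 12.1 kcal/mol. Then there is a barrier in electronic energy above the separated molecules at ωB97M-V/def2-TZVP//B3LYP-D3(BJ)/def2-SVP in the gas phase that comes to 12.8 kcal/mol. The list closes with a barrier in electronic energy above the separated molecules at ωB97X-D/6-311+G(d,p)//B3LYP-D3(BJ)/def2-SVP in the gas phase that comes to 12.9 kcal/mol.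

And the energy of the reaction itself? At the geometry's own level the computed value is a reaction energy in electronic energy between the separate, relaxed molecules of the two sides at B3LYP-D3(BJ)/def2-SVP in the gas phase that comes to -43.6 kcal/mol. The two single points that share a name in part yield a reaction energy in electronic energy between the separate, relaxed molecules of the two sides at M06-2X/6-31G(d)//B3LYP-D3(BJ)/def2-SVP in the gas phase that comes to -54.5 kcal/mol and a reaction energy in electronic energy between the separate, relaxed molecules of the two sides at M06-2X/def2-TZVP//B3LYP-D3(BJ)/def2-SVP in the gas phase that comes to -46.5 kcal/mol. Write down as well a reaction energy in electronic energy between the separate, relaxed molecules of the two sides at PBE0-D3(BJ)/def2-TZVP//B3LYP-D3(BJ)/def2-SVP in the gas phase that comes to -44.8 kcal/mol. The remaining pair brings a reaction energy in electronic energy between the separate, relaxed molecules of the two sides at ωB97M-V/def2-TZVP//B3LYP-D3(BJ)/def2-SVP in the gas phase that comes to -50.0 kcal/mol and a reaction energy in electronic energy between the separate, relaxed molecules of the two sides at ωB97X-D/6-311+G(d,p)//B3LYP-D3(BJ)/def2-SVP in the gas phase that comes to -47.4 kcal/mol.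

Now the shifts of the barrier, in the same order of levels. Set against B3LYP-D3(BJ)/def2-SVP, M06-2X/6-31G(d)//B3LYP-D3(BJ)/def2-SVP raises the barrier, counted from the separated molecules, by 3.5 kcal/mol, both in electronic energy in the gas phase. Set against B3LYP-D3(BJ)/def2-SVP, M06-2X/def2-TZVP//B3LYP-D3(BJ)/def2-SVP raises the barrier, counted from the separated molecules, by 8.6 kcal/mol, both in electronic energy in the gas phase. Set against B3LYP-D3(BJ)/def2-SVP, PBE0-D3(BJ)/def2-TZVP//B3LYP-D3(BJ)/def2-SVP raises the barrier, counted from the separated molecules, by 4.6 kcal/mol, both in electronic energy in the gas phase. Set against B3LYP-D3(BJ)/def2-SVP, ωB97M-V/def2-TZVP//B3LYP-D3(BJ)/def2-SVP raises the barrier, counted from the separated molecules, by 5.4 kcal/mol, both in electronic energy in the gas phase. Set against B3LYP-D3(BJ)/def2-SVP, ωB97X-D/6-311+G(d,p)//B3LYP-D3(BJ)/def2-SVP raises the barrier, counted from the separated molecules, by 5.5 kcal/mol, both in electronic energy in the gas phase.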